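The forecaster reasoned that `O[NH:5][C:4](O)(O)[CH:9](O)[OH:1]>>O[NH:5][CH:9](O)[C:4](O)(O)[OH:1]` was a double shift across the carbon-carbon bond. The drawing itself is plain to read. On the left, C4 carries N5, two hydroxyl groups and C9, while C9 carries a hydrogen, a hydroxyl group and O1, which is a hydroxyl oxygen as well. N5 bears its own hydroxyl group and a hydrogen. On the right, N5 sits on C9 and O1 sits on C4. So C9-N5 forms and C4-O1 forms, while C9-O1 breaks and C4-N5 breaks. The carbon-carbon bond stays in place.

The forecaster pictured N5 and O1 walking in opposite directions, with C4, C9, N5 and O1 all partly bonded at once. It reasoned that this four-center arrangement would be awkward, and that the electrons of two bonds would have to reorganize at the same moment. The forecaster judged that this awkward geometry would decide the height of the barrier. It also expected lone pairs on the hydroxyl oxygens and on the nitrogen to feed the carbons as they ran short of electrons, and that this would bring the barrier down somewhat.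

The forecaster expected the product to lie close to the reactant in energy, because the triply oxygenated carbon on the right should pay back the loss of a second oxygen on the carbon carrying nitrogen. The forecaster concluded that this balance would leave the transition state central. At that point N5 and O1 should bridge both carbons on long, partial bonds. The forecaster expected the breaking C9-O1 to stand slightly shorter than the forming C9-N5, since the oxygen would be smaller and the carbon-oxygen bond would start shorter.

The computed path comes next, under one convention: unless something else is named, an energy here is an electronic energy at ωB97M-V/def2-TZVP on geometries from B3LYP-D3(BJ)/def2-SVP in the gas phase, and a barrier is counted from the minimum at the reactant end of the path. The saddle point has a single imaginary frequency of 705i cm-1, and the reacting atoms form a ring of four atoms there. The calculation gives an 89.6 kcal/mol barrier in electronic energy above the minimum at the reactant end of the path at ωB97M-V/def2-TZVP//B3LYP-D3(BJ)/def2-SVP in the gas phase. The blind forecast of 52.0 kcal/mol for the barrier in electronic energy above the minimum at the reactant end of the path at ωB97M-V/def2-TZVP//B3LYP-D3(BJ)/def2-SVP in the gas phase was 37.6 kcal/mol too low.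

Now the bonds, one at a time. The new bond from N5 to C9 appears as C9-N5 measuring 1.46 Å at the product end of the path, and the saddle point has C9-N5 measuring 2.21 Å at the transition state. The forecast of 2.05 Å for C9-N5 was 0.16 Å too short. The bond that O1 gives up begins as C9-O1 measuring 1.38 Å at the reactant end of the path, and the optimised transition state has C9-O1 measuring 1.82 Å at the transition state. The forecast of 1.95 Å for C9-O1 was 0.13 Å too long, which counts as a hit. On the other carbon, the bond that N5 gives up begins as C4-N5 measuring 1.47 Å at the reactant end of the path, and the same saddle point has C4-N5 measuring 2.43 Å at the transition state. The bond that O1 makes to C4 stands at C4-O1 measuring 2.03 Å, against C4-O1 measuring 1.38 Å at the product end of the path in the finished product.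

The motion at the saddle point deserves a look as well. Of the stretching of the four forming and breaking bonds in the imaginary mode, C9-N5 makes up 43%, and of the stretching of the four forming and breaking bonds in the imaginary mode, C9-O1 makes up 40%.

How far has each bond come? Bond orders are Wiberg bond orders in the IAO basis and charges are IAO charges, at B3LYP-D3(BJ)/def2-SVP. The two breaking bonds stand at C9-O1 with a bond order of 0.45 at the transition state and C4-N5 with a bond order of 0.09. The two forming bonds stand at C9-N5 with a bond order of 0.32 and C4-O1 with a bond order of 0.25. C4-N5 has covered 91% of the way to its product bond order, and C9-O1 has covered 58% of the way to its product bond order. Of the new bonds, C9-N5 has covered 31% of the way to its product bond order, and C4-O1 has covered 23% of the way to its product bond order. Along the path C4-N5 changes before C9-N5, and along the path C4-O1 lags behind C4-N5. Across the four bonds the calculation reports a synchronicity of 0.69 at the transition state. The path has a single stage. On average the four forming and breaking bonds stand at 51% of their change in bond order at the transition state. The blind forecast that the transition state would be central holds: the transition state is central.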